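`C[O:4]/[C:6](C)=[C:3](/N)[C:2]#N`

The bonds at stake are O4-C2, C3-C2, C6-O4 and C6-C3, and the reaction as drawn places all four: `C[O:4]/[C:6](C)=[C:3](/N)[C:2]#N>>C[O:4][C:2]#N.C[C:6]#[C:3]N`. The bonds that change in this step: a carbon-oxygen bond forms, a carbon-carbon bond breaks, a carbon-oxygen bond breaks and a carbon-carbon double bond becomes a triple bond; the members of its class, steps that start from one molecule, drawn from a public data set and recomputed here, share this pattern. The sorting looks at the changing bonds and at which of them share an atom, at nothing beyond in the molecule; the members hold up to 10 non-hydrogen atoms.

The starting material `C[O:4]/[C:6](C)=[C:3](/N)[C:2]#N` is a single open-chain molecule, an alkene whose double bond joins C6 and C3. C6 carries a methyl group and the methoxy oxygen O4. C3 carries an amino group and a cyano group, whose carbon is C2. As drawn, the methoxy group and the cyano group stand on the same side of the double bond, and the amino group stands across from the methoxy group. O4 and C2 have no bond between them in this molecule; they are linked through C6 and C3, three bonds apart. The step splits this molecule into two. C6-O4 breaks, C3-C2 breaks, O4-C2 forms as a new bond, and C6-C3 rises to a triple bond. At the saddle point, O4, C2, C3 and C6 form a ring of four atoms. What is new in `COC#N` is the bond from the methoxy oxygen to the cyano carbon. What is new in `C[C:6]#[C:3]N` is the triple bond between C6, which now bears the methyl group alone, and C3, which now bears the amino group alone.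

The two barriers are taken from the minimum at the reactant end of the path; one level serves throughout, B3LYP-D3(BJ)/def2-SVP in the gas phase, for geometries and harmonic frequencies too; in this class one molecule passes through the saddle point. To the electronic barrier is added the change in zero-point energy, the energy that a molecule's vibrations keep even at absolute zero. For this step the calculation gives 79.0 kcal/mol in electronic energy and 76.8 kcal/mol with zero-point energy: its correction is -2.2 kcal/mol. 78 of this class's steps give a median correction of -3.4 kcal/mol; their middle four fifths span -4.2 kcal/mol to -2.4 kcal/mol; the step told here lies over that range. An estimate for a further step of the class: its electronic barrier with 3.4 kcal/mol taken off, give or take 1.0 kcal/mol; at least four counted steps in five bear that out. For this step the median correction gives 75.6 kcal/mol, the computed barrier 76.8 kcal/mol: a gap of 1.2 kcal/mol, outside the margin.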